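`[H]/[N:7]=[C:6](\N)C(N)[CH:1]([CH:9]=C)[NH2:3]`

Student: My paper quotes one barrier for this rearrangement; how much does that number depend on the level at which it is evaluated?

Tutor: Let us begin with the ring of atoms in which the bonds change. At the saddle point the reacting atoms form a ring of six: C1, N3, H3, N7, C6 and C9. The starting molecule is `[H]/[N:7]=[C:6](\N)C(N)[CH:1]([CH:9]=C)[NH2:3]`. In it C1 carries the vinyl group through C9 and an amino group whose nitrogen is N3, and H3 sits on N3. Two carbons further along the chain stands C6, the carbon of the amidine group, doubly bonded to N7.

Now read the product, `[H]/[N:3]=[CH:1]/C(N)[C:6](N)([NH2:7])[CH:9]=C`. The vinyl group has moved over: C1-C9 breaks and C6-C9 forms. The hydrogen travels the other way round the ring: N3-H3 breaks and N7-H3 forms. What is left adjusts. C1-N3 rises to a double bond, which gives an imine at C1, and C6-N7 drops to a single bond, so C6 ends with two amino groups, the vinyl group and the chain. Two bonds form and two break, all within one step.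

The saddle point and the minima on both sides of it were optimised at B3LYP-D3(BJ)/def2-SVP. Every other level named below is a single point on those same structures. That leaves the questions you are really asking. What does the dispersion term do to the barrier? How does the barrier move on going to each of the two other levels with the triple-zeta basis set? And how high is it in each case?

A convention comes before any energy: energies are given in electronic energy at B3LYP-D3(BJ)/def2-SVP in the gas phase, unless something else is named, and a barrier is counted from the minimum at the reactant end of the path.

Take the shifts one level after another, beginning with the dispersion correction, since that is the only thing separating the two levels that share the geometry's basis set. Here, at B3LYP-D3(BJ)/def2-SVP, in electronic energy, the D3(BJ) dispersion term lowers the barrier, counted from the minimum at the reactant end of the path, by 1.7 kcal/mol.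

Next comes the change to another level altogether. For the same structures, set against B3LYP-D3(BJ)/def2-SVP, M06-2X/def2-TZVP//B3LYP-D3(BJ)/def2-SVP raises the barrier, counted from the minimum at the reactant end of the path, by 6.7 kcal/mol, both in electronic energy in the gas phase.

The remaining level is treated in the same way, and set against B3LYP-D3(BJ)/def2-SVP, ωB97M-V/def2-TZVP//B3LYP-D3(BJ)/def2-SVP raises the barrier, counted from the minimum at the reactant end of the path, by 6.1 kcal/mol, both in electronic energy in the gas phase.

With the shifts in hand, the barriers themselves can be set side by side: with the saddle point and the minima on both sides kept as optimised at B3LYP-D3(BJ)/def2-SVP, the barrier in electronic energy above the minimum at the reactant end of the path in the gas phase comes to 64.2 kcal/mol at B3LYP-D3(BJ)/def2-SVP, 65.9 kcal/mol at B3LYP/def2-SVP, 70.9 kcal/mol at M06-2X/def2-TZVP and 70.3 kcal/mol at ωB97M-V/def2-TZVP.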